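Let us start at the board with what is drawn. The diene is `C[C:9]1=[CH:1][CH:6]=[CH:3]C1`, a five-membered ring in which C9 carries a methyl group and C3 carries only a hydrogen; both C9 and C3 are joined to the ring's methylene carbon. Its partner is `O=C[C:2](F)=[CH2:8]`, where C2 bears a fluorine and the aldehyde group, and C8 is a plain methylene end.

Now we connect them. C9-C2 forms and C3-C8 forms. Within the diene, C9-C1 drops to a single bond, C6-C3 drops to a single bond, and C1-C6 rises to a double bond. C2-C8 drops to a single bond. What we get is the bicyclic product `C[C@]12C=C[C@H](C1)C[C@]2(F)C=O`, with the methyl-bearing carbon and the fluorine-bearing carbon as neighbours. At the saddle point the reacting atoms form a ring of six atoms, the approach is exo, and the aldehyde partner is s-cis.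

Before any energy goes on the board we fix our convention: the level is B3LYP-D3(BJ)/def2-SVP in the gas phase and the energies are given in electronic energy, unless something else is named; a barrier is counted from the separated molecules. The saddle point and the minima on both sides are optimised there, and every other level is a single point on those structures.

Here are our questions. How high is the barrier at the geometry's own level? What does each of the three other levels do to it, and in which direction?

We take the shifts in turn, beginning with the neighbour that keeps the basis set. In electronic energy in the gas phase, the change from B3LYP-D3(BJ)/def2-SVP to PBE0-D3(BJ)/def2-SVP//B3LYP-D3(BJ)/def2-SVP lowers the barrier, counted from the separated molecules, by 2.0 kcal/mol. Then comes the next level on our list: in electronic energy in the gas phase, the change from B3LYP-D3(BJ)/def2-SVP to M06-2X/6-311+G(d,p)//B3LYP-D3(BJ)/def2-SVP raises the barrier, counted from the separated molecules, by 4.7 kcal/mol. For the remaining one, in electronic energy in the gas phase, the change from B3LYP-D3(BJ)/def2-SVP to M06-2X/def2-TZVP//B3LYP-D3(BJ)/def2-SVP raises the barrier, counted from the separated molecules, by 6.7 kcal/mol.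

Now the barriers themselves. At the geometry's own level we write a barrier in electronic energy above the separated molecules at B3LYP-D3(BJ)/def2-SVP in the gas phase that comes to 3.0 kcal/mol. Beside it goes a barrier in electronic energy above the separated molecules at PBE0-D3(BJ)/def2-SVP//B3LYP-D3(BJ)/def2-SVP in the gas phase that comes to 1.0 kcal/mol. Under that we note a barrier in electronic energy above the separated molecules at M06-2X/6-311+G(d,p)//B3LYP-D3(BJ)/def2-SVP in the gas phase that comes to 7.7 kcal/mol. The final entry in this column is a barrier in electronic energy above the separated molecules at M06-2X/def2-TZVP//B3LYP-D3(BJ)/def2-SVP in the gas phase that comes to 9.7 kcal/mol.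

How much energy does the step release, level by level? The calculation finds a -28.6 kcal/mol reaction energy in electronic energy between the separate, relaxed molecules of the two sides at B3LYP-D3(BJ)/def2-SVP in the gas phase. Next on the board is a -38.0 kcal/mol reaction energy in electronic energy between the separate, relaxed molecules of the two sides at PBE0-D3(BJ)/def2-SVP//B3LYP-D3(BJ)/def2-SVP in the gas phase. We follow it with a -32.3 kcal/mol reaction energy in electronic energy between the separate, relaxed molecules of the two sides at M06-2X/6-311+G(d,p)//B3LYP-D3(BJ)/def2-SVP in the gas phase. We close the column with a -29.4 kcal/mol reaction energy in electronic energy between the separate, relaxed molecules of the two sides at M06-2X/def2-TZVP//B3LYP-D3(BJ)/def2-SVP in the gas phase.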